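Let us put the step on the board: `O=c1o[cH:9][cH:1][cH:7][cH:3]1.C[C:4]([N+](=O)[O-])=[CH2:2]>>C[C@@:4]1([N+](=O)[O-])[C@H:9]2OC(=O)[C@H:3]([CH:7]=[CH:1]2)[CH2:2]1`. In the ring on the left, C9 is bonded to the ring oxygen, and C3 is bonded to the carbon of the carbonyl group. On the alkene, C4 carries a methyl group and the nitro group, while C2 is a bare methylene end. As drawn, from left to right, this step is a Diels-Alder reaction of a 2-pyrone with an alkene. Reading the two sides against each other, C3-C2 and C9-C4 are the two new bonds, C2-C4, C3-C7 and C9-C1 drop to single bonds, and C7-C1 rises to a double bond.

What we want now is the height of the climb to the saddle point. How high is it? And how far does that height move when we change the kind of energy, the method or the medium?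

We need one convention before any number: what follows is electronic energy at ωB97M-V/def2-TZVP on geometries from B3LYP-D3(BJ)/def2-SVP in the gas phase wherever nothing else is named, with each barrier counted from the separated molecules. Our starting number is a 16.7 kcal/mol barrier at ωB97M-V/def2-TZVP//B3LYP-D3(BJ)/def2-SVP in the gas phase, in electronic energy, above the separated molecules.

Now we walk away from the bare electronic energy, one kind at a time. Zero-point energy is the energy of vibration that every molecule keeps even in its lowest vibrational state. With that term included, we have an 18.3 kcal/mol barrier at ωB97M-V/def2-TZVP//B3LYP-D3(BJ)/def2-SVP in the gas phase, in electronic energy with zero-point energy, above the separated molecules. Enthalpy comes next, with a 17.6 kcal/mol barrier at ωB97M-V/def2-TZVP//B3LYP-D3(BJ)/def2-SVP in the gas phase, in enthalpy, above the separated molecules. For free energy we write a 32.2 kcal/mol barrier at ωB97M-V/def2-TZVP//B3LYP-D3(BJ)/def2-SVP in the gas phase, in free energy (harmonic, 1 atm), above the separated molecules. A second treatment of the low modes gives a 32.3 kcal/mol barrier at ωB97M-V/def2-TZVP//B3LYP-D3(BJ)/def2-SVP in the gas phase, in free energy (low modes after Grimme, 1 atm), above the separated molecules. The standard state is the last thing we vary here, and it brings us to a 30.3 kcal/mol barrier at ωB97M-V/def2-TZVP//B3LYP-D3(BJ)/def2-SVP in the gas phase, in free energy (harmonic, 1 M), above the separated molecules. Beside that number we place a 30.4 kcal/mol barrier at ωB97M-V/def2-TZVP//B3LYP-D3(BJ)/def2-SVP in the gas phase, in free energy (low modes after Grimme, 1 M), above the separated molecules.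

Next we keep every geometry and swap only the method. Level after level on the same structures (the saddle point and the minima on both sides, from B3LYP-D3(BJ)/def2-SVP), the barrier in electronic energy above the separated molecules in the gas phase reads 11.7 kcal/mol at B3LYP-D3(BJ)/def2-SVP, 11.8 kcal/mol at B3LYP-D3(BJ)/6-31G(d), 16.2 kcal/mol at M06-2X/def2-TZVP, 8.6 kcal/mol at PBE0-D3(BJ)/def2-SVP and 16.7 kcal/mol at ωB97M-V/def2-TZVP. Let us take the shifts against the geometry's own level one at a time. To begin, set against B3LYP-D3(BJ)/def2-SVP, B3LYP-D3(BJ)/6-31G(d)//B3LYP-D3(BJ)/def2-SVP moves the barrier, counted from the separated molecules, by 0.1 kcal/mol, which counts as about the same, both in electronic energy in the gas phase. Then, set against B3LYP-D3(BJ)/def2-SVP, M06-2X/def2-TZVP//B3LYP-D3(BJ)/def2-SVP raises the barrier, counted from the separated molecules, by 4.5 kcal/mol, both in electronic energy in the gas phase. And set against B3LYP-D3(BJ)/def2-SVP, PBE0-D3(BJ)/def2-SVP//B3LYP-D3(BJ)/def2-SVP lowers the barrier, counted from the separated molecules, by 3.1 kcal/mol, both in electronic energy in the gas phase.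

Last comes the medium, in two pairs of models. In the first pair, the barrier, counted from the separated molecules, rises by 1.2 kcal/mol on the way from the gas phase into a conductor-like polarizable continuum model of acetonitrile, at B3LYP-D3(BJ)/def2-SVP, in electronic energy; the barrier, counted from the separated molecules, moves by 0.3 kcal/mol, which counts as about the same, on the way from the gas phase into the SMD (solvation model based on density) continuum model of acetonitrile, at B3LYP-D3(BJ)/def2-SVP, in electronic energy. In the second pair, the barrier, counted from the separated molecules, moves by 0.5 kcal/mol, which counts as about the same, on the way from the gas phase into a conductor-like polarizable continuum model of toluene, at B3LYP-D3(BJ)/def2-SVP, in electronic energy; the barrier, counted from the separated molecules, moves by 0.6 kcal/mol, which counts as about the same, on the way from the gas phase into the SMD (solvation model based on density) continuum model of toluene, at B3LYP-D3(BJ)/def2-SVP, in electronic energy.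

Where does the path end? We find a -17.0 kcal/mol reaction energy at B3LYP-D3(BJ)/def2-SVP in the gas phase, in electronic energy, between the minima at the two ends of the path. We also find a -24.5 kcal/mol reaction energy at ωB97M-V/def2-TZVP//B3LYP-D3(BJ)/def2-SVP in the gas phase, in electronic energy, between the minima at the two ends of the path.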